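How high is the barrier of this step, and how much does the number differ from one level of theory to the next?

Begin with the groups on the reacting atoms, as the drawing has them: `C1C[N+:5]([O-:7])=[CH:8]C1.C[C:4](C)=[CH:9]C(F)F>>C[C:4]1(C)[O:7][N:5]2CCC[C@H:8]2[C@H:9]1C(F)F`. N5 carries O7, with a formal positive charge on N5 and a formal negative charge on O7. N5 is doubly bonded to C8, and both atoms belong to a five-membered ring that three methylene groups complete. In the other molecule, C4 bears two methyl groups. C9, the other carbon of that double bond, bears one hydrogen and the difluoromethyl group.

The step drawn here, read from left to right, is a 1,3-dipolar cycloaddition of a nitrone to an alkene. Two bonds form, C8-C9 and O7-C4. C8-N5 drops to a single bond, and C9-C4 drops to a single bond. The product contains a new five-membered ring, made up of O7, N5, C8, C9 and C4. At the saddle point the reacting atoms form a ring of five atoms, and its shape is endo, with the difluoromethyl group as the reference group.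

The saddle point and the minima on both sides were optimised at B3LYP-D3(BJ)/def2-SVP. Every other level is a single point on those structures. What barrier does each level give? And how far does each one stand from the level of the geometry?

The setting, unless another is named: electronic energy, B3LYP-D3(BJ)/def2-SVP, the gas phase, with a barrier measured from the separated molecules. For this step the calculation gives a 4.5 kcal/mol barrier in electronic energy above the separated molecules at B3LYP-D3(BJ)/def2-SVP in the gas phase. Next comes a 14.9 kcal/mol barrier in electronic energy above the separated molecules at B3LYP/def2-SVP//B3LYP-D3(BJ)/def2-SVP in the gas phase. A change of basis set leads to a 12.4 kcal/mol barrier in electronic energy above the separated molecules at B3LYP-D3(BJ)/def2-TZVP//B3LYP-D3(BJ)/def2-SVP in the gas phase. Another functional and basis set yield a 9.0 kcal/mol barrier in electronic energy above the separated molecules at M06-2X/6-311+G(d,p)//B3LYP-D3(BJ)/def2-SVP in the gas phase. The last level in the series gives a 6.4 kcal/mol barrier in electronic energy above the separated molecules at ωB97X-D/def2-SVP//B3LYP-D3(BJ)/def2-SVP in the gas phase.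

Now the reaction energies, from the separate reactants to the separate product. The series opens with a -31.1 kcal/mol reaction energy in electronic energy between the separate, relaxed molecules of the two sides at B3LYP-D3(BJ)/def2-SVP in the gas phase. Beside it stands a -21.8 kcal/mol reaction energy in electronic energy between the separate, relaxed molecules of the two sides at B3LYP/def2-SVP//B3LYP-D3(BJ)/def2-SVP in the gas phase. Then comes a -21.6 kcal/mol reaction energy in electronic energy between the separate, relaxed molecules of the two sides at B3LYP-D3(BJ)/def2-TZVP//B3LYP-D3(BJ)/def2-SVP in the gas phase. The remaining two entries are a -36.1 kcal/mol reaction energy in electronic energy between the separate, relaxed molecules of the two sides at M06-2X/6-311+G(d,p)//B3LYP-D3(BJ)/def2-SVP in the gas phase and a -38.1 kcal/mol reaction energy in electronic energy between the separate, relaxed molecules of the two sides at ωB97X-D/def2-SVP//B3LYP-D3(BJ)/def2-SVP in the gas phase.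

Return to the barrier, and take the dispersion term to begin with: at B3LYP-D3(BJ)/def2-SVP, in electronic energy, the D3(BJ) dispersion term lowers the barrier, counted from the separated molecules, by 10.4 kcal/mol. On the basis set, with B3LYP-D3(BJ)/def2-SVP as the reference, B3LYP-D3(BJ)/def2-TZVP//B3LYP-D3(BJ)/def2-SVP gives a barrier, counted from the separated molecules, that is 7.9 kcal/mol higher, in electronic energy in the gas phase. Then, with B3LYP-D3(BJ)/def2-SVP as the reference, M06-2X/6-311+G(d,p)//B3LYP-D3(BJ)/def2-SVP gives a barrier, counted from the separated molecules, that is 4.5 kcal/mol higher, in electronic energy in the gas phase. Finally, with B3LYP-D3(BJ)/def2-SVP as the reference, ωB97X-D/def2-SVP//B3LYP-D3(BJ)/def2-SVP gives a barrier, counted from the separated molecules, that is 1.9 kcal/mol higher, in electronic energy in the gas phase.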